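What could the forecaster see? It saw the two structures, the bonds that change, the level and the medium. It saw no number of the calculation. The reaction as drawn is `CC(=O)[N-:4]/[N+:9](C)=[N:2]/C.C1CC1[CH:1]=[CH2:5]>>CC(=O)[N:4]1[N:9](C)[N:2](C)[C@@H:1](C2CC2)[CH2:5]1`. As drawn, from left to right, this step is a 1,3-dipolar cycloaddition of an azimine to an alkene. Partner A is `C/[N:2]=[N+:9](\C)[N-:4]C(C)=O`, which bears N2, N4 and N9, and partner B is `[CH2:5]=[CH:1]C1CC1`, which bears C1 and C5. In partner A the central nitrogen N9 carries a methyl group and a formal positive charge, N2 carries a methyl group, and N4 carries the acetyl group and a formal negative charge. In partner B the cyclopropyl ring stands on C1, and C5 is a terminal methylene. The bonds that form are N2-C1 and N4-C5.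

The first unknown is the height of the barrier. The forecaster reasoned that no strong group on the alkene would activate it. The forecaster thought the acetyl group would dampen the nucleophilicity of N4. It reasoned from these two points to a figure for the barrier above the complex.

The next unknown is the pair of distances at the saddle point. The forecaster argued that the unsubstituted terminal carbon C5 would be the easier site to approach. It expected N4-C5 to be the shorter of the two forming bonds. It reasoned that the cyclopropyl ring would hinder C1 and let N2-C1 stay longer.

The last unknown is the character of the transition state. The forecaster judged that the pi bonds would be only partly broken and that the new ring would still be open. It concluded that the transition state would stand central between reactant and product.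

Now the calculation, and first the frame for any height. What follows is electronic energy at ωB97M-V/def2-TZVP on geometries from B3LYP-D3(BJ)/def2-SVP in the gas phase wherever nothing else is named, with each barrier counted from the complex of the two partners. The path computed for this step runs through the endo saddle point. Does the path hold a single barrier to ask about? In the calculation, the path runs in one stage. What does the whole step release? Across the step the calculation has a -30.3 kcal/mol reaction energy in electronic energy between the minima at the two ends of the path at ωB97M-V/def2-TZVP//B3LYP-D3(BJ)/def2-SVP in the gas phase. How much does the height of the barrier depend on the method chosen? Keeping the structures of the saddle point and of the minima on both sides as B3LYP-D3(BJ)/def2-SVP gave them, the barrier in electronic energy above the complex of the two partners in the gas phase is 16.7 kcal/mol at B3LYP-D3(BJ)/def2-SVP, 20.3 kcal/mol at B3LYP/6-31G(d), 19.1 kcal/mol at M06-2X/6-31G(d), 15.2 kcal/mol at PBE0-D3(BJ)/def2-SVP and 22.4 kcal/mol at ωB97M-V/def2-TZVP. The blind forecast of 19.0 kcal/mol for the barrier in electronic energy above the complex of the two partners at ωB97M-V/def2-TZVP//B3LYP-D3(BJ)/def2-SVP in the gas phase lies 3.4 kcal/mol under the calculated value.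

What do the distances look like? The optimised structure has N2-C1 at 2.19 Å at the transition state, against N2-C1 at 1.46 Å at the product end of the path. The blind forecast of 2.32 Å for N2-C1 at the transition state is 0.13 Å longer than the calculated value and counts as a hit. For the other forming bond the calculation has N4-C5 at 2.06 Å, and then N4-C5 at 1.47 Å at the product end of the path. The blind forecast of 2.14 Å for N4-C5 at the transition state is 0.08 Å longer than the calculated value and counts as a hit.

Distances alone leave open what has moved between the partners by that point. By bond order is meant the Wiberg bond order in the IAO basis, by charge the IAO charge, at B3LYP-D3(BJ)/def2-SVP. Which pair of frontier orbitals stands closest? The gap from the HOMO of partner B to the LUMO of partner A at B3LYP-D3(BJ)/def2-SVP, 4.5 eV, is smaller than the gap from the HOMO of partner A to the LUMO of partner B at B3LYP-D3(BJ)/def2-SVP, 6.8 eV. Partner B has given up 0.05 e of charge at the transition state, and partner A has taken up 0.05 e of charge at the transition state. At the terminal carbon the calculation sets -0.33 e on C5 at the reactant end of the path beside -0.23 e on C5 at the transition state.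

How far have the bonds come? The forming pair shows N2-C1 with a bond order of 0.37 and N4-C5 with a bond order of 0.40. The bonds inside the two partners show N2-N9 with a bond order of 1.33 and C1-C5 with a bond order of 1.46. N2-C1 has made 37% of its change in bond order, and N4-C5 has made 41% of its change in bond order. On average the two forming bonds stand at 39% of their change in bond order. On the character of the saddle point, the blind forecast that the transition state would be central does not hold: this is an early transition state.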